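The bonds to account for are drawn in `C=C/[CH:5]=[N+:6](\C)[CH2-:4].c1ccc([C:9]#[CH:7])nc1>>C=C[C@H:5]1[N:6](C)[CH2:4][CH:7]=[C:9]1c1ccccn1`. C5-C9 and C4-C7 form. C5-N6 drops to a single bond, and C9-C7, a triple bond on the left of the drawing, stands as a double bond on the right. Every atom stays joined to its old neighbours, so the drawing shows no bond broken outright. The product ring holds five atoms: C5, N6, C4, C7 and C9.

What differs between the two reactions? One molecule, `C=C/C=[N+](/[CH2-])C`, stays the same. The alkyne is `[CH:7]#[C:9]c1ccccn1` in one reaction, with a 2-pyridyl group on C9, and `[CH:7]#[C:9]COC` in the other, with a methoxymethyl group on C9. C9 is an atom that gains a bond, so the group sits directly on a reacting atom. C7 carries a hydrogen in both reactions and lies next to the group's carbon. Does the barrier change with this group, and by how much? What happens at C9, and what at the other end of the alkyne?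

The barrier comes next, and energies are given in electronic energy at ωB97M-V/def2-TZVP//B3LYP-D3(BJ)/def2-SVP in the gas phase, unless something else is named, and a barrier is counted from the separated molecules. In the calculation, going from the methoxymethyl member to the 2-pyridyl member lowers the barrier in electronic energy above the separated molecules at ωB97M-V/def2-TZVP//B3LYP-D3(BJ)/def2-SVP in the gas phase by 1.7 kcal/mol, from -1.5 kcal/mol to -3.2 kcal/mol.

Now the transition state of each member; here charges are IAO charges and bond orders are Wiberg bond orders in the IAO basis, at B3LYP-D3(BJ)/def2-SVP. The group stands on C9. The next bond to ask about is C5-C9. How far has it come? The share of its change in bond order that C5-C9 has made at the transition state of the 2-pyridyl member, 8%, is smaller than that at the transition state of the methoxymethyl member, 14%.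

What of the other new bond, C4-C7, at the hydrogen end of the alkyne? The two members are about the same in the share of its change in bond order that C4-C7 has made and the charge on C4, all at the transition state.

What charge do the alkyne carbons carry? The charge on C7 at the transition state of the methoxymethyl member, -0.25 e, is more negative than that at the transition state of the 2-pyridyl member, -0.22 e. The carbon with the group shows -0.09 e on C9 at the transition state of the methoxymethyl member and -0.07 e on C9 at the transition state of the 2-pyridyl member. The atom it is bonding to shows -0.13 e on C5 at the transition state of the methoxymethyl member and -0.11 e on C5 at the transition state of the 2-pyridyl member.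

Where on the path do the two saddle points stand? The transition state is early in both members.

Where does the step end? The reaction energy in electronic energy between the separate, relaxed molecules of the two sides at ωB97M-V/def2-TZVP//B3LYP-D3(BJ)/def2-SVP in the gas phase for the methoxymethyl member, -84.7 kcal/mol, is higher than that for the 2-pyridyl member, -86.4 kcal/mol.

And the barrier at the level used for the geometries? The barrier in electronic energy above the separated molecules at B3LYP-D3(BJ)/def2-SVP in the gas phase for the methoxymethyl member, -3.6 kcal/mol, is higher than that for the 2-pyridyl member, -8.2 kcal/mol.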